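Which bonds change between which atoms in the step below, and what correction and margin belong to its barrier?

As drawn in `CC(=O)[CH:1]=[N+:2]=[N-:7].C[C:5](C1CC1)=[S:8]>>CC(=O)[C@H:1]1[N:2]=[N:7][C@@:5](C)(C2CC2)[S:8]1`, C1 carries one hydrogen and an acetyl group, and C5 carries a methyl group and a cyclopropyl group. The step drawn here, read from left to right, is a 1,3-dipolar cycloaddition of a diazo compound to a thiocarbonyl group.

The diazo unit runs from C1 through N2 to N7, with a formal positive charge on N2 and a formal negative charge on N7. The thiocarbonyl group is the double bond between C5 and S8. Two bonds form: C1-S8 joins the diazo carbon to the sulfur, and N7-C5 joins the terminal nitrogen to the thiocarbonyl carbon. C1-N2 drops to a single bond, and S8-C5 drops to a single bond. The product `CC(=O)[C@H:1]1[N:2]=[N:7][C@@:5](C)(C2CC2)[S:8]1` holds a new five-membered ring in which N2 and N7 carry no formal charge, C1 is a stereocentre bearing hydrogen and the acetyl group, and C5 is a stereocentre bearing the methyl and cyclopropyl groups.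

The two barriers are taken from the separated molecules; one level serves throughout, B3LYP-D3(BJ)/def2-SVP in the gas phase, for geometries and harmonic frequencies too; in this class two molecules meet at the saddle point. Zero-point energy is what a molecule's vibrations keep at absolute zero; a barrier takes in its change from starting point to saddle point. This step's barrier goes from 7.3 kcal/mol in electronic energy to 8.4 kcal/mol with zero-point energy: by +1.1 kcal/mol. The class is counted over 44 steps: their median correction is +1.4 kcal/mol, and four in five of them fall between +1.0 kcal/mol and +1.8 kcal/mol; the step told here lies inside that range. On a further step of the class add 1.4 kcal/mol to the electronic barrier and keep a margin of 0.4 kcal/mol: that held in at least four of five counted steps. Here: 8.7 kcal/mol by the sum, 8.4 kcal/mol by the calculation: 0.3 kcal/mol apart, inside the margin.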